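Start with the drawing. In the diene `CO/[CH:2]=[CH:1]/[CH:3]=[CH2:6]` a methoxy group sits on C2, at one end of the four-carbon chain C2, C1, C3, C6, and the other end, C6, is a plain methylene end. The other molecule, `O=C[C:9](Br)=[CH2:5]`, has bromine and a formyl group together on one alkene carbon, C9, and its second alkene carbon, C5, is a methylene end.

Two new bonds must form, and the ends can pair up in two ways. In the ortho pairing C6-C5 and C2-C9 form, as in `CO/[CH:2]=[CH:1]/[CH:3]=[CH2:6].O=C[C:9](Br)=[CH2:5]>>CO[C@@H:2]1[CH:1]=[CH:3][CH2:6][CH2:5][C@:9]1(Br)C=O`. In the meta pairing C6-C9 and C2-C5 form, as in `CO/[CH:2]=[CH:1]/[CH:3]=[CH2:6].O=C[C:9](Br)=[CH2:5]>>CO[C@H:2]1[CH:1]=[CH:3][CH2:6][C@:9](Br)(C=O)[CH2:5]1`. In all of these C3-C1 rises to a double bond, and C6-C3 and C1-C2 each drop to a single bond, as does the bond between C5 and C9. Each pairing goes by two names, endo and exo, which gives four paths: endo ortho, exo ortho, exo meta and endo meta. All four have an s-cis diene and a ring of six reacting atoms at the transition state.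

The forecaster reasoned that the methoxy group on C2 would push electron density through the diene to C6. It reasoned that the formyl group and the bromine on C9 would leave C5 as the most electrophilic carbon. The forecaster expected that C6 to C5 would be the strongest early bond, which would favour the ortho pair. The meta paths would pair the two ends in the wrong sense, and both of their transition states should sit clearly higher. The forecaster thought that the endo arrangement would gain a stabilizing contact between the carbonyl carbon and the developing diene pi system. The exo paths would lose that contact. The forecaster thought that the same ordering would carry over to the meta pair. The forecaster expected that the endo ortho path would have the lowest barrier, with the exo ortho path next, then the endo meta path, and the exo meta path highest.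

Barriers are counted from the separated molecules; unless something else is named they are given in electronic energy, in the gas phase, at ωB97M-V/def2-TZVP//B3LYP-D3(BJ)/def2-SVP. As to the four paths side by side, the blind forecast that the barriers would rise in the order the endo ortho path, the exo ortho path, the endo meta path and the exo meta path holds as far as the calculation tells them apart: in rising order of the barrier in electronic energy above the separated molecules at ωB97M-V/def2-TZVP//B3LYP-D3(BJ)/def2-SVP in the gas phase: the endo ortho path, 12.5 kcal/mol; the exo ortho path, 13.8 kcal/mol; the endo meta path, 17.5 kcal/mol, and the exo meta path, 18.5 kcal/mol, about the same.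

Now the saddle points themselves. The charges are IAO charges and the bond orders are of Wiberg's kind, in the IAO basis, at B3LYP-D3(BJ)/def2-SVP. In the ortho pairing the new bonds show 2.02 Å for C6-C5 and 2.83 Å for C2-C9 at the transition state of the endo ortho path, and at the transition state of the endo ortho path, C2-C9 is less advanced than C6-C5. Turning to exo, the same two bonds come to 2.00 Å for C6-C5 and 2.84 Å for C2-C9 at the transition state of the exo ortho path, and C6-C5 is further along than C2-C9 at the transition state of the exo ortho path. In the meta pairing the ends swap partners, and the new bonds show 2.36 Å for C6-C9 and 2.07 Å for C2-C5 at the transition state of the endo meta path, while at the transition state of the endo meta path, C6-C9 is less advanced than C2-C5. For the exo version, C6-C9 at the transition state of the exo meta path, 2.34 Å, is longer than C2-C5, 2.08 Å. The transition state is early in all four paths.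

The two dienophile carbons can be compared across the pairings. The ortho case carries a charge of -0.22 e on C5 at the transition state of the endo ortho path and a charge of -0.17 e on C9. The meta case carries a charge of -0.27 e on C5 at the transition state of the endo meta path and a charge of -0.11 e on C9.

Back to the energies, and to endo against exo within the ortho pairing: the endo ortho path is favoured over the exo ortho path, of the paths computed. In numbers, the barrier in electronic energy above the separated molecules at ωB97M-V/def2-TZVP//B3LYP-D3(BJ)/def2-SVP in the gas phase of the endo ortho path lies 1.3 kcal/mol below that of the exo ortho path. Across the two pairings with the endo name, the barrier in electronic energy above the separated molecules at ωB97M-V/def2-TZVP//B3LYP-D3(BJ)/def2-SVP in the gas phase of the endo ortho path lies 5.0 kcal/mol below that of the endo meta path. The series as a whole comes to a range of 6.0 kcal/mol between the lowest and the highest value of the barrier in electronic energy above the separated molecules at ωB97M-V/def2-TZVP//B3LYP-D3(BJ)/def2-SVP in the gas phase in the series.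

Now the products. In rising order of the reaction energy in electronic energy between the separate, relaxed molecules of the two sides at ωB97M-V/def2-TZVP//B3LYP-D3(BJ)/def2-SVP in the gas phase: the endo meta path, -44.2 kcal/mol, and the endo ortho path, -43.9 kcal/mol, and the exo meta path, -43.8 kcal/mol, about the same; the exo ortho path, -42.3 kcal/mol.

A second set of barriers stands beside the first. The ortho pairing has a 4.1 kcal/mol barrier in electronic energy above the separated molecules at B3LYP-D3(BJ)/def2-SVP in the gas phase on the endo ortho path. Next to it stands a 5.4 kcal/mol barrier in electronic energy above the separated molecules at B3LYP-D3(BJ)/def2-SVP in the gas phase on the exo ortho path. The meta pairing has a 10.9 kcal/mol barrier in electronic energy above the separated molecules at B3LYP-D3(BJ)/def2-SVP in the gas phase on the endo meta path. Beside that comes a 12.1 kcal/mol barrier in electronic energy above the separated molecules at B3LYP-D3(BJ)/def2-SVP in the gas phase on the exo meta path.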